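On the board, with the groups around the reacting atoms in view, we have `[OH:8][C@H]1[C@@H](C=N[C@@H]1CO)O.c1c(cc[n+:4]([C:6](C(C)C)=O)c1)N1CCCC1.C([O-:5])(=O)C(C)C>>C1[C@H]([C@H]([O:8][C:6](C(C)C)=O)[C@@H](CO)N=1)O.CC(C)C(=O)[OH:5].N1(CCCC1)c1cc[n:4]cc1`. We begin with the substrate. It is a five-membered ring with a carbon-nitrogen double bond in it. O8 is a hydroxyl oxygen that carries H8. The ring carbon bearing O8 has two ring neighbours: one carries a second hydroxyl group, the other a hydroxymethyl group. Now the isobutyryl pyrrolidinopyridinium. C6 is its carbonyl carbon, and C6 bears an isopropyl group and sits on N4, the positively charged ring nitrogen. A pyrrolidine ring stands para to N4. In the isobutyrate, O5 carries the formal negative charge.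

The drawing shows an acyl transfer from an acyl pyridinium ion to an alcohol, with a carboxylate taking the proton.

Let us write out the changes. O8-C6 forms and H8-O5 forms; C6-N4 breaks and O8-H8 breaks. What do the bonds we lose look like on the left? The computation gives C6-N4 of length 1.46 Å at the reactant end of the path and O8-H8 at 0.99 Å at the path's reactant end.

Now we turn to the saddle point, and we fix one term. Here, GFN2-xTB provided the Wiberg bond orders. How long are the bonds around C6 and H8 at the saddle point? Is C6 bound more strongly to N4 or to O8, and is H8 closer to O8 or to O5? The optimised structure has lengths of 1.92 Å for O8-C6 and 1.16 Å for H8-O5 and 1.54 Å for C6-N4 and 1.25 Å for O8-H8 in the transition state. Around C6 we have a bond order of 0.34 for O8-C6 and a bond order of 0.81 for C6-N4. Around H8 we have a bond order of 0.48 for H8-O5 and a bond order of 0.34 for O8-H8. And the new bonds on the right? We find an O8-C6 separation of 1.36 Å in the path's last minimum and H8-O5 at 0.98 Å at the product end.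

That leaves the energies. For these, the zero is the path's first minimum, with gas-phase electronic energy; in that minimum the molecules lie together as one complex. A neural network potential named OrbMol v2 supplied both geometries and energies. The potential was fitted to ωB97M-V/def2-TZVPD. A small network taught on like steps at the potential's target DFT level adjusted the electronic energies and left the geometries unchanged. How high is the climb? Computed, this step has a barrier of 13.8 kcal/mol. And where do the products lie? The step comes out with an energy change of -10.8 kcal/mol, between the minima at either end, with the products together as one complex. The barrier starts from a single conformer and arrangement of the partners, and a lower one may exist. Zero-point energy is not part of the electronic energies, while a hydrogen moves in this step. Not drawn is a hydrogen bond at all three points, from a hydroxyl hydrogen that stays on its atom to an oxygen (two bonds from O5). At the end of this path the pyridine has left the carbon; a shallow tetrahedral adduct on the way is not ruled out at the reference level.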